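The structures come first: `C[C:9](=O)[N:5](C)/[C:6](C)=[N:3]/C1OCCO1>>C[C:9](=O)[N:3](C1OCCO1)/[C:6](C)=[N:5]/C`. The forecaster thought at once of the acetyl carbon C9 as the atom that would move. As drawn, from left to right, this step is a 1,3-shift of an acyl group between the two nitrogens of an amidine. On the left C9 is joined to N5, which also bears a methyl group, while N3 bears a dioxolanyl group and carries a double bond to C6. On the right C9 is joined to N3, and N5 keeps its methyl group. C9-N5 breaks and C9-N3 forms in the same step. N5-C6 rises to a double bond and C6-N3 drops to a single bond. C6 keeps its own methyl group on both sides.

The forecaster pictured a single concerted shift with C9 passing between the two nitrogens in a roughly tetrahedral geometry. In the forecaster's view the lone pair on N3 would attack the acetyl carbonyl. The forecaster reasoned that the cyclic arrangement of C9, N5, C6 and N3 would bend both partial bonds strongly away from ideal angles. It argued that the amide character of the acetyl group on N5 would be largely sacrificed on the way up. The forecaster judged that these two costs would fix the height of the barrier. It reasoned that the dioxolanyl group would make N3 a somewhat poorer nucleophile than a methyl-bearing nitrogen, and that this should add a little to the barrier. The forecaster expected C9-N3 to be marginally shorter than C9-N5 in the tetrahedral-like geometry. It judged the two nitrogens to be near-degenerate partners, and it concluded that the transition state should be central.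

Now the energies, where the level is ωB97M-V/def2-TZVP//B3LYP-D3(BJ)/def2-SVP in the gas phase and the energies are given in electronic energy with zero-point energy, unless something else is named; a barrier is counted from the reactant at its lowest located minimum. The climb from the reactant comes out as a barrier of 28.1 kcal/mol in electronic energy with zero-point energy above the reactant at its lowest located minimum at ωB97M-V/def2-TZVP//B3LYP-D3(BJ)/def2-SVP in the gas phase. The blind forecast of 27.0 kcal/mol for the barrier in electronic energy with zero-point energy above the reactant at its lowest located minimum at ωB97M-V/def2-TZVP//B3LYP-D3(BJ)/def2-SVP in the gas phase lies 1.1 kcal/mol under the calculated value and counts as a hit. Between the two ends of the step stands a 2.1 kcal/mol reaction energy in electronic energy with zero-point energy between the separate, relaxed molecules of the two sides at ωB97M-V/def2-TZVP//B3LYP-D3(BJ)/def2-SVP in the gas phase.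

The geometry of the shift comes next, beginning with the bond that must break. The optimised reactant has C9-N5 at 1.41 Å at the reactant end of the path. The structure at the top of the climb has C9-N5 at 1.69 Å at the transition state. The forecast of 1.98 Å for C9-N5 is 0.29 Å longer than the calculated value. The bond that forms ends in the product with C9-N3 at 1.39 Å at the product end of the path, and the structure at the top has C9-N3 at 1.73 Å at the transition state. The forecast of 1.92 Å for C9-N3 is 0.19 Å longer than the calculated value. Side by side, C9-N3 at the transition state, 1.73 Å, is longer than C9-N5, 1.69 Å. The motion across the top belongs to a single imaginary frequency of 247i cm-1, and of the stretching of the two forming and breaking bonds in the imaginary mode, C9-N3 makes up 53%.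

A look at the electrons completes the account, and the bond orders are of Wiberg's kind, in the IAO basis and the charges are IAO charges, at B3LYP-D3(BJ)/def2-SVP. The acyl carbon carries 0.43 e on C9 at the reactant end of the path and 0.45 e on C9 at the transition state. The nitrogen that gives up the acyl group carries -0.17 e on N5 at the reactant end of the path and -0.21 e on N5 at the transition state. The nitrogen that receives it carries -0.37 e on N3 at the reactant end of the path and -0.30 e on N3 at the transition state. The two bonds to the acyl carbon appear in the calculation with a C9-N3 bond order of 0.58 and a C9-N5 bond order of 0.62. Inside the amidine the same structure has an N5-C6 bond order of 1.46 and a C6-N3 bond order of 1.36. Turning to the progress of the two bonds to the acyl carbon, C9-N3 has covered 51% of the way to its product bond order, and C9-N5 has covered 44% of the way to its product bond order. Averaged over the pair, the two forming and breaking bonds have made 48% of their change in bond order on average, with a synchronicity of 0.93 at the transition state. The blind forecast that the transition state would be central holds: the saddle point is central.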